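Which bonds have to be made and broken in `C[C:4]#[N+:9][O-:8].CC[C:6]#[C:3]C(=O)OC>>CC[c:6]1[o:8][n:9][c:4](C)[c:3]1C(=O)OC`, and how high is the barrier of this step?

The step drawn here, read from left to right, is a 1,3-dipolar cycloaddition of a nitrile oxide to an alkyne.

Two bonds have to be made, C4-C3 and O8-C6, and no bond has to break outright. The atom pairs C4 and N9, C3 and C6, and N9 and O8 are bonded on both sides of the arrow. C4-N9 and C3-C6 are drawn as triple bonds in the reactants and stand as ring bonds in the product.

The nitrile oxide `C[C:4]#[N+:9][O-:8]` is a short chain of three reacting atoms. C4 carries a methyl group and is triply bonded to N9. N9 bears a formal positive charge, and O8, singly bonded to N9, bears a formal negative charge. The alkyne `CC[C:6]#[C:3]C(=O)OC` has its triple bond between C3 and C6, and neither of these carbons bears a hydrogen. C6 carries an ethyl group, and C3 carries a methyl ester group.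

As drawn, the carbon end of the nitrile oxide, C4, joins the ester-bearing carbon C3, and the oxygen end, O8, joins the ethyl-bearing carbon C6. At the saddle point, C3, C4, C6, O8 and N9 form a ring of five atoms. The methyl group, the ethyl group and the ester group change none of their own bonds, and no atom leaves either molecule.

What is new in `CC[c:6]1[o:8][n:9][c:4](C)[c:3]1C(=O)OC` is a five-membered isoxazole ring, closed by C4-C3 and O8-C6. It bears the methyl group on C4, the ester group on C3 and the ethyl group on C6, and the formal charges of the nitrile oxide are gone.

Electronic energies in the gas phase, barriers from the separated molecules; both levels on geometries from B3LYP-D3(BJ)/def2-SVP.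

Between B3LYP/def2-SVP and B3LYP-D3(BJ)/def2-SVP this step's barrier moves by -6.6 kcal/mol: from 14.0 kcal/mol to 7.4 kcal/mol.

Among the 107 steps of its class computed alike the median move is -6.7 kcal/mol; between -8.5 kcal/mol and -5.2 kcal/mol lie eight of ten: this step lies inside that span.

For a next step of this class computed alike: add the class's median to the barrier at B3LYP/def2-SVP and allow for 1.8 kcal/mol: so near the sum came to the barrier at B3LYP-D3(BJ)/def2-SVP in eight of ten or more of these steps.

Tried on this step: 7.3 kcal/mol expected, 7.4 kcal/mol found at B3LYP-D3(BJ)/def2-SVP: off by 0.1 kcal/mol, inside the allowance.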